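How close can a forecast made from the drawn structures alone come to what the calculation gives for this step?

Start with what the forecaster could see, and what not. It had the structures, the bonds that change, the level, the medium and the question. It had no number from the calculation: no energy, no length, no charge. So read the drawing as it did: `Clc1cccc([N:5]=[N+:1]=[N-:3])c1.c1coc([C:4]#[CH:6])c1>>Clc1cccc(-[n:5]2[n:1][n:3][cH:6][c:4]2-c2ccco2)c1`. The step drawn here, read from left to right, is a 1,3-dipolar cycloaddition of an azide to an alkyne. Partner A is `[N-:3]=[N+:1]=[N:5]c1cccc(Cl)c1`, which bears N1, N3 and N5, and partner B is `[CH:6]#[C:4]c1ccco1`, which bears C4 and C6. N5 carries the chlorinated benzene ring, C4 carries the furan ring, and C6 is the terminal carbon with its hydrogen. N1 stands in the middle of the azide chain, with N3 at its free end. The new bonds are N5-C4 and N3-C6. The product holds a five-membered ring of three nitrogens and two carbons.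

Now follow the forecaster's reasoning. The forecaster reasoned that the azide would have to bend before any bond could form, and that both pi systems would have to distort. The forecaster expected the aryl group on N5 and the furan ring on C4 to soften that cost only in part. It inferred its value for the barrier from that cost. The forecaster judged that N5-C4 would be the harder bond to make, because it would join the two ring-bearing atoms. The forecaster mistook N3 for the better nucleophilic end, which in an azide is the substituted nitrogen, N5. C6 was thought to be the more accessible end of the alkyne. The forecaster reasoned that the furan ring would help C4 only weakly, so that the N5-C4 distance should stay long. From these points one would expect a short N3-C6 distance and a longer N5-C4 distance at the transition state. The forecaster expected an early transition state, since both forming bonds should still be far longer than in the product, and the rings should still be nearly undistorted.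

With those expectations laid out, turn to the calculation. Let us go through the geometry, then the bond orders, then the charge, and leave the energies for the end. The path has a single stage, and its saddle point carries a single imaginary frequency of 417i cm-1. The optimised structure has N3-C6 at 2.05 Å at the transition state. The forecast of 2.15 Å for N3-C6 is 0.10 Å longer than the calculated value and counts as a hit. The other new bond stands with N5-C4 at 2.33 Å. The forecast of 2.35 Å for N5-C4 is 0.02 Å longer than the calculated value and counts as a hit. For comparison, the finished ring has N3-C6 at 1.36 Å at the product end of the path and N5-C4 at 1.37 Å.

It helps to look next at how the stretching divides between the two new bonds. N3-C6 makes up 76% of the stretching of the two forming bonds in the imaginary mode, while N5-C4 makes up 24% of the stretching of the two forming bonds in the imaginary mode.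

A second way to ask how far the step has come runs through the bond orders. The charges are IAO charges and the bond orders are of Wiberg's kind, in the IAO basis, at B3LYP-D3(BJ)/def2-SVP. The bond order of N5-C4 at the transition state, 0.20, is smaller than that of N3-C6, 0.37. Two bonds inside the partners belong here too: the same structure shows an N1-N3 bond order of 2.08 at the transition state and a C4-C6 bond order of 2.45. Measured as progress, N3-C6 has covered 27% of the way to its product bond order, and N5-C4 has covered 17% of the way to its product bond order. The two forming bonds have made 22% of their change in bond order on average. The blind forecast that the transition state would be early holds: this is an early transition state.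

What about charge passing between the two molecules? Partner B has given up 0.06 e of charge at the transition state, and partner A has taken up 0.06 e of charge at the transition state.

Now the energies. The setting, unless another is named: electronic energy with zero-point energy, ωB97M-V/def2-TZVP//B3LYP-D3(BJ)/def2-SVP, the gas phase, with a barrier measured from the separated molecules. Between the two ends of the step lies a reaction energy of -66.4 kcal/mol between the separate, relaxed molecules of the two sides, in electronic energy with zero-point energy at ωB97M-V/def2-TZVP//B3LYP-D3(BJ)/def2-SVP in the gas phase.

The frontier orbitals come next. Partner A has the HOMO of partner A at -6.6 eV at B3LYP-D3(BJ)/def2-SVP and the LUMO of partner A at -1.3 eV at B3LYP-D3(BJ)/def2-SVP. Partner B has the HOMO of partner B at -6.2 eV at B3LYP-D3(BJ)/def2-SVP and the LUMO of partner B at -0.9 eV at B3LYP-D3(BJ)/def2-SVP. Across the two molecules, the gap from the HOMO of partner B to the LUMO of partner A at B3LYP-D3(BJ)/def2-SVP, 4.8 eV, is smaller than the gap from the HOMO of partner A to the LUMO of partner B at B3LYP-D3(BJ)/def2-SVP, 5.7 eV.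

Then comes the price of reshaping each partner for the saddle point. The electronic distortion energy of partner B at B3LYP-D3(BJ)/def2-SVP in the gas phase, 7.5 kcal/mol, is smaller than that of partner A, 19.9 kcal/mol. Against that cost stands an electronic interaction energy of -15.7 kcal/mol between the two distorted partners at the transition state at B3LYP-D3(BJ)/def2-SVP in the gas phase. The 19.9 kcal/mol of electronic energy to distort partner A, the 7.5 kcal/mol of electronic energy to distort partner B and the electronic interaction energy of -15.7 kcal/mol between them add up to the barrier of 11.7 kcal/mol in electronic energy above the separated molecules at B3LYP-D3(BJ)/def2-SVP in the gas phase.

That leaves the height you asked about. For the climb from the separated molecules, the calculation arrives at a barrier that comes to 18.8 kcal/mol above the separated molecules, in electronic energy with zero-point energy at ωB97M-V/def2-TZVP//B3LYP-D3(BJ)/def2-SVP in the gas phase. The blind forecast of 26.5 kcal/mol for the barrier in electronic energy with zero-point energy above the separated molecules at ωB97M-V/def2-TZVP//B3LYP-D3(BJ)/def2-SVP in the gas phase lies 7.7 kcal/mol over the calculated value.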